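Exam question: for the step `C/[C:7]([CH:5]=[CH2:3])=[CH:8]\COC/[CH:2]=[CH:1]/C(F)(F)F>>C[C:7]1=[CH:5][CH2:3][C@H:1](C(F)(F)F)[C@H:2]2COC[C@H:8]12`, how high is the barrier, and how does its number depend on the level of theory used on fixed geometries?

In the reactant `[CH2:3]=[CH:5]/[C:7](C)=[CH:8]/COC/[CH:2]=[CH:1]/C(F)(F)F`, C7 carries a methyl group and is bonded to C5, and C5 is double-bonded to the terminal methylene carbon C3. C7 is also double-bonded to C8. From C8, a tether of a methylene group, an ether oxygen and a second methylene group runs to C2. C2 is double-bonded to C1, and C1 carries the trifluoromethyl group. The step drawn here, read from left to right, is an intramolecular Diels-Alder reaction.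

Two bonds form: C3-C1 and C8-C2. C5-C7 rises to a double bond. C3-C5 drops to a single bond, C7-C8 drops to a single bond and C1-C2 drops to a single bond. The product `CC1=CC[C@H](C(F)(F)F)[C@H]2COC[C@H]12` has a six-membered carbon ring fused to a five-membered ring that holds the oxygen. The saddle point is trans: the two rings meet at a reacting carbon-carbon bond, and the two atoms on its carbons that lie in neither ring are on opposite sides of that bond.

How high does this saddle point stand above the reactant, and what happens to that figure when only the level changes? For the energies that come next, unless something else is named, an energy here is an electronic energy at ωB97M-V/def2-TZVP on geometries from B3LYP-D3(BJ)/def2-SVP in the gas phase, and a barrier is counted from the reactant at its lowest located minimum. For this step, the calculation finds a 25.2 kcal/mol barrier in electronic energy above the reactant at its lowest located minimum at ωB97M-V/def2-TZVP//B3LYP-D3(BJ)/def2-SVP in the gas phase.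

Now the same geometries go through the other levels, and the barrier in electronic energy above the reactant at its lowest located minimum in the gas phase, always with the saddle point and the minima on both sides as optimised at B3LYP-D3(BJ)/def2-SVP, comes to 20.6 kcal/mol at B3LYP-D3(BJ)/def2-SVP, 23.9 kcal/mol at M06-2X/6-311+G(d,p), 25.2 kcal/mol at M06-2X/def2-TZVP, 18.3 kcal/mol at PBE0-D3(BJ)/def2-SVP and 25.2 kcal/mol at ωB97M-V/def2-TZVP. Each figure can then be set against the level that supplied the geometries. Taking the first comparison, going from B3LYP-D3(BJ)/def2-SVP to M06-2X/6-311+G(d,p)//B3LYP-D3(BJ)/def2-SVP, in electronic energy in the gas phase, raises the barrier, counted from the reactant at its lowest located minimum, by 3.2 kcal/mol. In the second comparison, going from B3LYP-D3(BJ)/def2-SVP to M06-2X/def2-TZVP//B3LYP-D3(BJ)/def2-SVP, in electronic energy in the gas phase, raises the barrier, counted from the reactant at its lowest located minimum, by 4.6 kcal/mol. In the third comparison, going from B3LYP-D3(BJ)/def2-SVP to PBE0-D3(BJ)/def2-SVP//B3LYP-D3(BJ)/def2-SVP, in electronic energy in the gas phase, lowers the barrier, counted from the reactant at its lowest located minimum, by 2.4 kcal/mol.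

Where does the step lead, once both new bonds stand in the product? The geometry level gives a reaction energy of -40.1 kcal/mol in electronic energy between the minima at the two ends of the path at B3LYP-D3(BJ)/def2-SVP in the gas phase. The home level gives a reaction energy of -43.8 kcal/mol in electronic energy between the minima at the two ends of the path at ωB97M-V/def2-TZVP//B3LYP-D3(BJ)/def2-SVP in the gas phase.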